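Look at the whole structure first: `COc1ccc2n[c:2]([NH:1][C:4](=[O:3])[c:5]3cc(-c4ccccc4O)n[nH]3)sc2c1`. Start at the methoxy group, on the benzene ring of a benzothiazole, and walk along that ring to the fused thiazole ring. There C2 sits between the ring nitrogen and the ring sulfur. From C2 you step outward to N1, which carries H1, and from N1 to C4, the carbonyl carbon that holds O3. C4 leads on to C5 of a pyrazole, where C5 stands beside the ring nitrogen bearing hydrogen. Across that ring hangs a phenyl group, with a hydroxy group on the carbon next to its point of attachment. You have reached the far end, and the moving part lies at the centre of your walk. No bond forms or breaks: this is a turn around the bond from carbon to nitrogen of an N-aryl amide. The bond in question is C4-N1, with O3 and C5 on its carbon end and C2 and H1 on its nitrogen end. The source of the coordinates and energies is a neural network potential named OrbMol v2. The drawing gives you the connections and leaves the shape open, and you can put that to it as questions.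

Which group faces O3 at each end of the motion? In the first minimum C2 stands on the side of O3, and in the second minimum H1 does. And between those ends? At the saddle point both groups on N1 lean toward O3, one on each face of the carbonyl plane. How far does each group travel? At the saddle point the dihedral angle O3-C4-N1-H1 comes to 77°; it is about 180° in the first minimum and about 0° in the second minimum. In the first minimum the torsion O3-C4-N1-C2 is about 0°, at the transition state -60°, in the second minimum about -165°. Does the benzothiazole ride along? The group joined through C2-N1 turns as well. What becomes of the nitrogen centre? The total of the bond angles around N1 reads about 345° at the saddle, against 360° in the first minimum and 359° in the second minimum. And the turning bond itself? C4-N1 reads 1.45 Å in the transition state, against 1.36 Å in the first minimum and 1.37 Å in the second minimum. What about its neighbours on the carbon side? C4-O3 is 1.20 Å in the transition structure, against 1.22 Å in the first minimum and 1.22 Å in the second minimum. At the saddle point C4-C5 is 1.46 Å; it is 1.48 Å in the first minimum and 1.48 Å in the second minimum.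

The potential was built to copy ωB97M-V with def2-TZVPD. Now you are ready for the energies. The zero is the first minimum, in gas-phase electronic energy. The turn asks of you a climb of 16.7 kcal/mol to the saddle point. The barrier comes from one starting conformer. The end lies 5.9 kcal/mol above the start. The same saddle point presents a barrier of 10.8 kcal/mol for the way back. Is this the only route around the bond? Just one of the two ways over the top was followed.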